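Can you walk me through these two reactions, each on its own and then side by side?

Gladly, and we start from the pictures: here is the first reaction, `C[C:11](=[CH:12]/O)/[C:9](O)=[CH:7]\N>>C[C:11]12[CH:12](O)[C:9]1(O)[CH:7]2N`, and here is the second reaction, `Oc1n[c:6]([NH2:4])[cH:1][nH]1>>O[C+]1[N-][C+:6]([NH-:4])[CH2:1]N1`.

Take the left side of the first reaction. What goes in is one open chain of four carbons, running C12, C11, C9, C7, with a double bond at each end of the chain and a single bond in the middle. Four groups sit on that chain: C11 bears a methyl group, C12 a hydroxyl group, C9 a second hydroxyl group and C7 an amino group. The two end carbons, C12 and C7, carry one hydrogen each, and the two inner carbons, C11 and C9, carry none. One molecule goes in and one comes out, with every atom of the left side back on the right.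

To get from the chain to the right side, look for the atoms that have new neighbours. C12 gains C9 as a neighbour, and C7 gains C11: C9-C12 forms and C11-C7 forms. Each new bond reaches from an end of the chain across one carbon to the inner carbon beyond it. C9-C7 drops to a single bond, and C11-C12 drops to a single bond. No bond breaks here, and each hydrogen stays on the carbon, oxygen or nitrogen that bears it on the left. At the transition state the reacting atoms form a ring of four atoms.

Not one double bond remains on the right side. What the right side has that the left side lacks is rings. There are two of them, both three-membered and both all carbon: one of C9, C11 and C12, the other of C9, C11 and C7. They share the bond between the two inner carbons, the same bond that was the single bond in the middle of the chain.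

All barriers here stand at ωB97M-V/def2-TZVP on geometries from B3LYP-D3(BJ)/def2-SVP in the gas phase; each barrier is counted from the minimum at the reactant end of the path. Zero-point and thermal terms come from a frequency calculation at B3LYP-D3(BJ)/def2-SVP, at 298.15 K. From electronic energy to free energy, the first reaction's barrier in kcal/mol reads 67.5 (electronic energy), 64.9 (zero-point energy added), 65.0 (enthalpy), 65.2 (free energy, harmonic, 1 atm), 65.0 (free energy, low modes after Grimme, 1 M).

Turn now to the left side of the second reaction. What goes in is again one molecule, this time a ring of five atoms, three carbons and two nitrogens. The ring carbon between the two nitrogens bears a hydroxyl group. Of the two ring nitrogens, one bears a hydrogen and the other bears none. C6 carries the amino group, whose nitrogen is N4, and C1, the neighbour of C6, carries one hydrogen and is bonded to the ring nitrogen that has its hydrogen. N4 has two hydrogens, and the one named H4 is the one to watch.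

Here the change is a shift of that hydrogen. N4-H4 breaks and C1-H4 forms, with C6 standing between N4 and C1. C6-C1 drops to a single bond. That makes one bond that forms and one that breaks, and the ring keeps its five atoms throughout. At the transition state the reacting atoms form a ring of four atoms, this time with a hydrogen among them: C1, H4, N4 and C6.

On the right side C1 has two hydrogens, the former H4 and the one it had from the start, and N4 has one. The ring is drawn with single bonds alone, and the drawing carries four formal charges: a plus on C6, a plus on the carbon with the hydroxyl group, a minus on N4 and a minus on the ring nitrogen between those two carbons.

The second reaction's barrier in kcal/mol: electronic energy 70.4; with zero-point energy 66.5; enthalpy 66.1; free energy (harmonic, 1 atm) 66.8; free energy (low modes after Grimme, 1 M) 66.8.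

Put the ring closures of the first reaction next to the hydrogen shift of the second: one or more of the bonds that form or break in the second reaction end at a hydrogen atom, in the first reaction none does; both start from one molecule and end as one; the two are paired because their electronic barriers lie within 5.0 kcal/mol, their heavy atoms within three, they share no molecule and are not of one class. The first reaction has two hydroxyl groups, an amino group and a methyl group; the second has one hydroxyl group and an amino group. The first starts as an open chain and ends with two rings, and the second starts with one ring and ends with that ring. New bonds in the first join carbon to carbon, and the new bond in the second joins carbon to hydrogen. Formal charges appear in the second alone. Counting bonds to hydrogen on the left sides gives nine for the first and five for the second.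

From 1 atm to 1 M neither free-energy barrier moves: in each reaction one species becomes one saddle point. What is left of the last step once the standard state is set aside, about -0.3 in the first reaction and about 0.0 kcal/mol in the second, is the low modes' treatment after Grimme.

The second reaction's barrier is the higher in both: by 2.9 kcal/mol in electronic energy and by 1.8 kcal/mol in free energy (low modes after Grimme, 1 M), a gap narrower by 1.1 kcal/mol. Zero-point energy changes the first reaction's barrier less the second's by +1.3, the step to enthalpy by +0.5, the step to free energy by -0.5 and the last step by -0.2 kcal/mol: +1.1 kcal/mol in all, from -2.9 kcal/mol in electronic energy to -1.8 kcal/mol in free energy (low modes after Grimme, 1 M); a plus raises the first reaction's barrier against the second's. Of the four steps zero-point energy moves the gap most; that step leads in 74 of every 100 pairs of this kind (a hydrogen at the changing bonds in one reaction alone; both from one molecule to one) drawn as this one is, computed alike, in which one step leads at all. With zero-point energy the second reaction's barrier changes by -3.9 and the first reaction's by -2.6 kcal/mol: the lower step, by 1.3 kcal/mol, is the second reaction's.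

N4-H4 sits in the amino group on C6, outside the ring. The first reaction has nine modes above 2,500 cm-1 in the reactant and nine at the saddle point; the second has five and four; in both the first count equals the number of bonds to hydrogen atoms; the second reaction has one such mode fewer at its saddle point and one bond to hydrogen that breaks, N4-H4; the first reaction has none fewer and none that breaks.

Sort the motions of the two drawn molecules into stretches of bonds to hydrogen and everything else: the first reaction's zero-point step has +0.7 from the modes above 2,500 cm-1 and -3.3 kcal/mol from all other modes together, the second's -5.7 and +1.8 kcal/mol: the part of the modes above 2,500 cm-1 is the lower in the second reaction, by 6.4 kcal/mol.

The second reaction carries a hydrogen from its amino group onto a ring carbon, while the bonds that form in the first join carbon to carbon: in this pair, as in 79 of 100 of its kind, the lower zero-point step is that of the reaction with a hydrogen among the atoms whose bonds form or break; here every pair of the kind is counted, whichever step leads, and only the two zero-point steps are compared. Stretches of bonds to hydrogen make up the modes above 2,500 cm-1; the second reaction's saddle point has one such stretch fewer than the reactant, that of the bond to hydrogen that breaks, and that stretch's zero-point energy comes off the barrier; all other modes together take back 5.1 kcal/mol of the 6.4 kcal/mol that the modes above 2,500 cm-1 put between the two zero-point steps.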